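`C/[CH:8]=[CH:6]/[CH:4]=[CH:5]/COC/[CH:2]=[CH:3]/C`

What is the barrier of this step, and which number does each setting give for it?

In the open-chain reactant, C8 and C3 each carry a methyl group. C5 and C2 each carry a methylene group, and an ether oxygen joins these two methylene groups. The reaction as drawn is `C/[CH:8]=[CH:6]/[CH:4]=[CH:5]/COC/[CH:2]=[CH:3]/C>>C[C@@H:8]1[CH:6]=[CH:4][C@@H:5]2COC[C@H:2]2[C@@H:3]1C`.

As drawn, from left to right, this step is an intramolecular Diels-Alder reaction.

Two bonds form, C8-C3 and C5-C2. In the same step C6-C4 rises to a double bond, while C8-C6, C4-C5 and C3-C2 each drop to a single bond.

The forecaster reasoned that neither the diene nor the alkene was electronically activated. It reasoned that the barrier would be set by the loss of conjugation and the cost of folding the short tether. It also expected a price for the meeting of the two methyl groups at C8-C3. The forecaster argued that exchanging two pi bonds for two sigma bonds should be strongly exothermic. It expected part of that gain to be spent on the fused rings and on eclipsing around the adjacent methyl groups.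

The convention for what follows is the setting, unless another is named: electronic energy, ωB97M-V/def2-TZVP//B3LYP-D3(BJ)/def2-SVP, the gas phase, with a barrier measured from the reactant at its lowest located minimum. The calculation arrives at a 29.5 kcal/mol barrier above the reactant at its lowest located minimum, in electronic energy at ωB97M-V/def2-TZVP//B3LYP-D3(BJ)/def2-SVP in the gas phase.

The blind forecast of 29.0 kcal/mol for the barrier in electronic energy above the reactant at its lowest located minimum at ωB97M-V/def2-TZVP//B3LYP-D3(BJ)/def2-SVP in the gas phase proved 0.5 kcal/mol too low, which counts as a hit.

Now the kind of energy. Zero-point energy comes first, with a 30.3 kcal/mol barrier above the reactant at its lowest located minimum, in electronic energy with zero-point energy at ωB97M-V/def2-TZVP//B3LYP-D3(BJ)/def2-SVP in the gas phase. Enthalpy comes next, with a 28.9 kcal/mol barrier above the reactant at its lowest located minimum, in enthalpy at ωB97M-V/def2-TZVP//B3LYP-D3(BJ)/def2-SVP in the gas phase. Free energy brings a 33.5 kcal/mol barrier above the reactant at its lowest located minimum, in free energy (harmonic, 1 atm) at ωB97M-V/def2-TZVP//B3LYP-D3(BJ)/def2-SVP in the gas phase. The treatment of the low modes brings a 32.4 kcal/mol barrier above the reactant at its lowest located minimum, in free energy (low modes after Grimme, 1 atm) at ωB97M-V/def2-TZVP//B3LYP-D3(BJ)/def2-SVP in the gas phase.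

The standard state of a dissolved species is the reference concentration at which its free energy is quoted. On the molar standard state the calculation has a 33.5 kcal/mol barrier above the reactant at its lowest located minimum, in free energy (harmonic, 1 M) at ωB97M-V/def2-TZVP//B3LYP-D3(BJ)/def2-SVP in the gas phase.

The same geometries can also be scored at other levels. The barrier in electronic energy above the reactant at its lowest located minimum in the gas phase, always with the saddle point and the minima on both sides as optimised at B3LYP-D3(BJ)/def2-SVP, comes to 25.4 kcal/mol at B3LYP-D3(BJ)/def2-SVP, 27.6 kcal/mol at B3LYP-D3(BJ)/def2-TZVP, 29.7 kcal/mol at ωB97X-D/6-311+G(d,p), 30.7 kcal/mol at ωB97X-D/def2-TZVP and 29.5 kcal/mol at ωB97M-V/def2-TZVP.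

Continuum models come last. For the first solvent, the barrier, counted from the reactant at its lowest located minimum, moves by 0.7 kcal/mol on the way from the gas phase into the SMD (solvation model based on density) continuum model of acetonitrile, at B3LYP-D3(BJ)/def2-SVP, in electronic energy: the two values count as about the same. For the second solvent, the barrier, counted from the reactant at its lowest located minimum, moves by 0.9 kcal/mol on the way from the gas phase into the SMD (solvation model based on density) continuum model of toluene, at B3LYP-D3(BJ)/def2-SVP, in electronic energy: the two values count as about the same.

That leaves where the step leads. The path shows a reaction energy that comes to -33.0 kcal/mol between the minima at the two ends of the path, in electronic energy at ωB97M-V/def2-TZVP//B3LYP-D3(BJ)/def2-SVP in the gas phase.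

The blind forecast of -37.0 kcal/mol for the reaction energy in electronic energy between the reactant and the product, each at its lowest located minimum at ωB97M-V/def2-TZVP//B3LYP-D3(BJ)/def2-SVP in the gas phase proved 4.4 kcal/mol too low.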